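`C=[CH:2][CH:3](C)[C:8](C)=[O:5].[OH2:7]`

Note to self, start from the ring: at the saddle point the reacting atoms C2, C3, O7, H7, O5 and C8 form a ring of six atoms, and every bond that changes lies in it.

The partners are the ketone `C=[CH:2][CH:3](C)[C:8](C)=[O:5]` and water `[OH2:7]`; the product is the diol `C=[CH:2][C:8](C)([OH:5])[CH:3](C)[OH:7]`. Reading the drawn structures: the vinyl carbon C2 leaves C3, meaning C3-C2 breaks, and it attaches to the carbonyl carbon, meaning C8-C2 forms. The water is split across the ring. O7-H7 breaks, C3-O7 forms at the carbon that C2 has left, and O5-H7 forms on the carbonyl oxygen. C8-O5 drops to a single bond. Count for later: three bonds form and two break in the same step.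

Before any energy, the convention: the level is B3LYP-D3(BJ)/def2-SVP in the gas phase and the energies are given in electronic energy, unless something else is named; a barrier is counted from the separated molecules. The saddle point and the minima on both sides were optimised there only; the other levels are single points on those structures.

Questions to keep open. How high is the barrier at the geometry's own level? What does the dispersion term do to it? What comes out with the other functional and basis set?

For the own level, the calculation gives a 59.5 kcal/mol barrier in electronic energy above the separated molecules at B3LYP-D3(BJ)/def2-SVP in the gas phase. Next, the same functional with the dispersion term left off, where the computed value is a 63.2 kcal/mol barrier in electronic energy above the separated molecules at B3LYP/def2-SVP//B3LYP-D3(BJ)/def2-SVP in the gas phase. On that term itself: at B3LYP-D3(BJ)/def2-SVP, in electronic energy, the D3(BJ) dispersion term lowers the barrier, counted from the separated molecules, by 3.7 kcal/mol. Then the third level, which yields a 66.0 kcal/mol barrier in electronic energy above the separated molecules at ωB97M-V/def2-TZVP//B3LYP-D3(BJ)/def2-SVP in the gas phase. As for the shift against the geometry's own level, going from B3LYP-D3(BJ)/def2-SVP to ωB97M-V/def2-TZVP//B3LYP-D3(BJ)/def2-SVP, in electronic energy in the gas phase, raises the barrier, counted from the separated molecules, by 6.5 kcal/mol.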